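Two bonds have to form in `O=C1CC[N+:2](=[CH2:8])[N-:7]1.CO[C:3]#[C:1]C>>CO[C:3]1=[C:1](C)[N:7]2C(=O)CC[N:2]2[CH2:8]1`: C8-C3 and N7-C1. No bond is drawn as breaking. Two multiple bonds give up order instead: C8-N2 drops to a single bond, and the triple bond C3-C1 becomes a double bond. On the left, the five-membered ring of `[CH2:8]=[N+:2]1CCC(=O)[N-:7]1` holds a carbonyl carbon, two methylene carbons, N2 and N7. N2 carries the positive formal charge and the exocyclic methylene carbon C8; N7 carries the negative formal charge and stands next to the carbonyl carbon. In the alkyne `C[C:1]#[C:3]OC`, C3 bears the methoxy group and C1 the methyl group. C8 bonds to the methoxy-bearing C3, and N7 to the methyl-bearing C1. C8, N2, N7, C1 and C3 then make up a new five-membered ring in `COC1=C(C)N2C(=O)CCN2C1`, which shares both nitrogen atoms with the old ring and carries no formal charge. The step drawn here, read from left to right, is a 1,3-dipolar cycloaddition of an azomethine imine to an alkyne.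

The saddle point and the minima on both sides were optimised at B3LYP-D3(BJ)/def2-SVP; PBE0-D3(BJ)/def2-TZVP and ωB97M-V/def2-TZVP enter as single points on those same geometries. How high does this saddle point lie above the separated molecules? And how far does that height differ from one of these levels to the next? Here the level is B3LYP-D3(BJ)/def2-SVP in the gas phase, energies are told in electronic energy and a barrier is measured from the separated molecules, save where something else is named.

The shifts come ahead of the barriers, one level at a time. With B3LYP-D3(BJ)/def2-SVP as the reference, PBE0-D3(BJ)/def2-TZVP//B3LYP-D3(BJ)/def2-SVP gives a barrier, counted from the separated molecules, that is 2.6 kcal/mol higher, in electronic energy in the gas phase. Next in line, with B3LYP-D3(BJ)/def2-SVP as the reference, ωB97M-V/def2-TZVP//B3LYP-D3(BJ)/def2-SVP gives a barrier, counted from the separated molecules, that is 4.6 kcal/mol higher, in electronic energy in the gas phase.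

Now the barriers themselves, in the same order and led by the geometry's own level: with the saddle point and the minima on both sides kept as optimised at B3LYP-D3(BJ)/def2-SVP, the barrier in electronic energy above the separated molecules in the gas phase comes to 4.7 kcal/mol at B3LYP-D3(BJ)/def2-SVP, 7.3 kcal/mol at PBE0-D3(BJ)/def2-TZVP and 9.3 kcal/mol at ωB97M-V/def2-TZVP.

What lies between the separated molecules on the left and the product on the right? The geometry's own level gives a reaction energy that comes to -65.7 kcal/mol in electronic energy between the separate, relaxed molecules of the two sides at B3LYP-D3(BJ)/def2-SVP in the gas phase. The second entry in the same order is a reaction energy that comes to -66.7 kcal/mol in electronic energy between the separate, relaxed molecules of the two sides at PBE0-D3(BJ)/def2-TZVP//B3LYP-D3(BJ)/def2-SVP in the gas phase. The third level yields a reaction energy that comes to -64.7 kcal/mol in electronic energy between the separate, relaxed molecules of the two sides at ωB97M-V/def2-TZVP//B3LYP-D3(BJ)/def2-SVP in the gas phase.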